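`[Cu:1]<-1(<-[C:2]2N(c3c(C)cc(C)cc3C)C=CN2c2c(C)cc(C)cc2C)([B:5]2OC(C)(C(C)(O2)C)C)<-[CH:4](COc2ccc(cc2)NC(C2CCC2)=O)=[CH2:3]1`

You asked what becomes of the alkene here, so start with that partner: a terminal alkene, C3-C4, held side-on on Cu1, with an aryloxymethyl group on C4 whose ring carries a cyclobutane amide. `[Cu:1]<-1(<-[C:2]2N(c3c(C)cc(C)cc3C)C=CN2c2c(C)cc(C)cc2C)([B:5]2OC(C)(C(C)(O2)C)C)<-[CH:4](COc2ccc(cc2)NC(C2CCC2)=O)=[CH2:3]1>>[Cu:1]([C@H:4](COc1ccc(cc1)NC(=O)C1CCC1)[CH2:3][B:5]1OC(C)(C(C)(C)O1)C)<-[C:2]1N(C=CN1c1c(C)cc(cc1C)C)c1c(cc(cc1C)C)C`. Arrows mark atoms through which ligands lend electrons to the metal, and arrows from neighbouring carbons stand for one side-on hold. In the starting complex Cu1 carries a dimesityl imidazolylidene carbene, and the pinacol boryl group sits on the same copper through B5. In the end form, the carbene is still on Cu1 and C4 carries the copper. What happens here is the shift of a boryl group from copper to the end carbon of a bound alkene. In the drawing C3-B5 forms, and Cu1-B5 and Cu1-C3 break. The source of the energies and coordinates is OrbMol v2, which is a neural network potential; OrbMol v2 imitates ωB97M-V/def2-TZVPD, and a small network trained at that level on like steps corrected both geometries and energies. The direction of addition was set by the drawing and not chosen by the calculation, and the direction with Cu1 on C3 is not covered here, and no other reactive group of the molecule was examined.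

The forecaster was given the drawing, the kind of step, the method and a note on the starting form, but no number. The forecaster reasoned that the electron-rich boryl group, with its empty orbital on B5, would slide onto the terminal carbon C3 along a four-centre path while copper stayed on the inner carbon C4. It judged C3 the less hindered alkene end and expected the filled alkene orbital to feed the empty boron orbital as the electrons of the Cu1-B5 bond pushed into the antibonding orbital of the alkene, which made the path easy and early to middling. It held that the dimesityl carbene, a firm donor, would stay in place and favour the change from a crowded triangle to a nearly linear product at copper. It also noted that the alkene was unactivated, carrying only an aryloxymethyl group that withdrew electrons mildly through the ether oxygen, and that part of the climb came from giving up the side-on hold of the start. It expected the remote amide and cyclobutane to do little. It weighed the ease of boron migration against the plain alkene and the stabilised bound start, and it reasoned that trading the copper-boron bond and the alkene pi bond for a strong carbon-boron bond and a copper-alkyl bond would run strongly downhill. It expected only a modest stretch of Cu1-B5 at the saddle, as boron still bridged copper and C3.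

Here is what the calculation found. All three points were calculated with paired spins, as a singlet. Gas-phase electronic energy is meant, counted from the first minimum. The step needs a climb of 8.9 kcal/mol to the saddle point. A single starting conformer underlies the barrier. The guess for the barrier, 11.0 kcal/mol, turned out 2.1 kcal/mol too high. Counted from the start, the final form is 25.0 kcal/mol lower. On end minus start the forecaster gave -26.0 kcal/mol, which is 1.0 kcal/mol too low.

Now the lengths. Cu1-C3 runs from 2.00 Å through 1.97 Å in the transition state to 2.92 Å. Cu1-C4 is 2.08 Å at the start, 2.01 Å at the transition state and 1.96 Å at the end. At the saddle point C4-C3 is 1.48 Å; it is 1.39 Å at the start and 1.55 Å at the end. Cu1-C2 passes from 1.95 Å at the start to 1.89 Å at the saddle point and to 1.93 Å at the end. At the end C3-B5 comes to 1.56 Å. The saddle-point length of C3-B5 is left out, as the method fixes it less well. Cu1-B5 is 2.04 Å both at the start and at the saddle point. On Cu1-B5 in the transition state the forecaster said 2.15 Å, which is 0.11 Å too long.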